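`Clc1ccc(-c2cc([CH:4]=[O:2])c(-c3ccccc3)s2)cc1.[RuH2:1]<-1<-2(<-[NH:3](CC[P]2(C(C)C)C(C)C)CC[P]1(C(C)C)C(C)C)<-[C-]#[O+]`

A: The thiophene ring keeps its chlorophenyl and phenyl groups on both sides of the step, and the unnamed hydrogen on Ru1 stays in place as well.

B: The step reads `Clc1ccc(-c2cc([CH:4]=[O:2])c(-c3ccccc3)s2)cc1.[RuH2:1]<-1<-2(<-[NH:3](CC[P]2(C(C)C)C(C)C)CC[P]1(C(C)C)C(C)C)<-[C-]#[O+]>>Clc1ccc(-c2cc([CH2:4][O-:2])c(-c3ccccc3)s2)cc1.[RuH+:1]<-1<-2(<-[P](C(C)C)(CC[NH:3]1CC[P]2(C(C)C)C(C)C)C(C)C)<-[C-]#[O+]`

A: The ring holds sulfur, with the phenyl group on one neighbouring carbon and the chlorophenyl group on the other, and the aldehyde stands on the carbon beside the one bearing phenyl. What happens here is the shift of a hydride from a pincer complex of ruthenium to a carbonyl group, as far as the ion pair.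

B: In the starting complex Ru1 carries carbon monoxide and an amine pincer with two diisopropylphosphino arms. At the start the two molecules lie together as one complex.

A: Energies and structures were produced by OrbMol v2 (a neural network potential).

B: In the drawing C4-H1 forms while Ru1-H1 breaks. In the final form C4 bears O2 as a charged oxygen, and the drawing puts a positive charge on Ru1.

A: The forecaster was given the structures, the type of step, the method and a remark on the start, but no number. The forecaster judged H1 strongly hydridic, with the electron-rich phosphine arms and the amine pushing density towards the metal and only the carbon monoxide withdrawing it. It reasoned that H3 on N3 held O2 by a hydrogen bond, which fixed the aldehyde in place and stabilised the growing alkoxide charge, leaving the metal without any need for a vacant site. It expected the electron-rich thiophene to make C4 somewhat less electrophilic than a simple aldehyde, which raised the barrier only a little. Counting from the hydrogen-bonded minimum, it settled on a modest climb. It judged that separating charge in the gas phase cost energy, while the tightly held alkoxide beside the cationic metal and the strong new carbon-hydrogen bond won much of that back, and it placed the ion pair slightly uphill. It reasoned that a nearly thermoneutral step with a hydridic donor had an early to central saddle point, with Ru1-H1 stretched only modestly and C4-H1 still long.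

B: What does the calculation give for the moving hydrogen at the top of the barrier?

A: C4-H1 is 1.58 Å at the top of the barrier, and Ru1-H1 measures 1.76 Å at the top of the barrier. The guess for C4-H1 at the saddle, 1.60 Å, turned out 0.02 Å too long. On Ru1-H1 at the saddle point the forecaster said 1.82 Å, which is 0.06 Å too long. The angle Ru1-H1-C4 is 146° at the top of the barrier.

B: And the hold on O2 there?

A: At the top of the barrier O2···H3 measures 1.86 Å, and N3-H3 is 1.03 Å at the top of the barrier. The angle N3-H3-O2 measures 152° at the top of the barrier. At the top of the barrier O2-C4 reads 1.25 Å. At the top of the barrier Ru1-N3 is 2.18 Å. No bond lengths are given for the start and the end, as too few were checked.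

B: And the energies?

A: OrbMol v2 aims to copy ωB97M-V/def2-TZVPD, and a small network trained at this level on similar steps corrected the electronic energies.

B: Zero-point energy is not part of the electronic energies, while a hydrogen moves in this step.

A: The zero is the starting minimum, in gas-phase electronic energy.

B: The step takes a climb of 5.8 kcal/mol to the saddle point. The barrier counts from one arrangement and conformer of the partners, and a lower one is not ruled out.

A: The guess for the barrier, 8.0 kcal/mol, ended up 2.2 kcal/mol too high. Counted from the start, the final form is 3.8 kcal/mol higher. On the end minus the start the forecaster said 2.0 kcal/mol, which is 1.8 kcal/mol too low.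

B: The final form then faces a barrier that comes to 2.0 kcal/mol for the way back. In one direction, forward or back, the barrier is near the error of the method.

A: The step ends at an ion pair, in which O2 is held by H3 on N3. At the end H1 still bridges to Ru1, though the drawing shows no bond.

B: Just this step of the cycle was computed.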